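`C[Si](C)(C)[N:6]=[N+:9]=[N-:7].CS[C:8]#[CH:3]`

Two bonds have to be made, N6-C8 and N7-C3, and no bond of the drawn structures is broken outright. The two partners are the silyl azide `C[Si](C)(C)[N:6]=[N+:9]=[N-:7]` and the alkyne `CS[C:8]#[CH:3]`. In the azide, N6 carries the trimethylsilyl group, N9 is the central nitrogen with the formal positive charge, and N7 is the terminal nitrogen with the formal negative charge. In the alkyne, C8 carries the methylthio group and C3 carries the hydrogen atom. The nitrogen that bears silicon therefore meets the carbon that bears sulfur, and the terminal nitrogen meets the carbon-hydrogen end. Within the alkyne, C8-C3 is drawn as a triple bond in the reactant and as a ring bond of the product `CS[c:8]1[n:6]([Si](C)(C)C)[n:9][n:7][cH:3]1`, in which the silyl group and the methylthio group stand on neighbouring ring atoms. At the saddle point the reacting atoms N6, N9, N7, C3 and C8 form a ring of five atoms. The saddle point and the minima on both sides were optimised at B3LYP-D3(BJ)/def2-SVP in the gas phase, and every other level named below is a single point on those structures. How high is the barrier of this step, and how does the number depend on the level at which it is evaluated? A convention comes before any energy: barriers are counted from the separated molecules; unless something else is named they are given in electronic energy, in the gas phase, at B3LYP-D3(BJ)/def2-SVP. With the geometries' own level the calculation finds a barrier of 14.0 kcal/mol in electronic energy above the separated molecules at B3LYP-D3(BJ)/def2-SVP in the gas phase. The energy balance of the ring closure appears as a reaction energy of -67.5 kcal/mol in electronic energy between the separate, relaxed molecules of the two sides at B3LYP-D3(BJ)/def2-SVP in the gas phase. What does the related level with a different basis set and no added correction term give? The single points yield a barrier of 21.2 kcal/mol in electronic energy above the separated molecules at B3LYP/6-31G(d)//B3LYP-D3(BJ)/def2-SVP in the gas phase. As for the shift, set against B3LYP-D3(BJ)/def2-SVP, B3LYP/6-31G(d)//B3LYP-D3(BJ)/def2-SVP raises the barrier, counted from the separated molecules, by 7.2 kcal/mol, both in electronic energy in the gas phase. The next level keeps that basis set, and the step then has a barrier of 18.6 kcal/mol in electronic energy above the separated molecules at M06-2X/6-31G(d)//B3LYP-D3(BJ)/def2-SVP in the gas phase. In the comparison, set against B3LYP-D3(BJ)/def2-SVP, M06-2X/6-31G(d)//B3LYP-D3(BJ)/def2-SVP raises the barrier, counted from the separated molecules, by 4.5 kcal/mol, both in electronic energy in the gas phase. Two levels follow that share one name and differ in basis set. On the basis set of the optimisation the result is a barrier of 13.8 kcal/mol in electronic energy above the separated molecules at PBE0-D3(BJ)/def2-SVP//B3LYP-D3(BJ)/def2-SVP in the gas phase. Here set against B3LYP-D3(BJ)/def2-SVP, PBE0-D3(BJ)/def2-SVP//B3LYP-D3(BJ)/def2-SVP moves the barrier, counted from the separated molecules, by 0.3 kcal/mol, which counts as about the same, both in electronic energy in the gas phase. On the second basis set the same structures give a barrier of 17.7 kcal/mol in electronic energy above the separated molecules at PBE0-D3(BJ)/def2-TZVP//B3LYP-D3(BJ)/def2-SVP in the gas phase. For this pair, set against B3LYP-D3(BJ)/def2-SVP, PBE0-D3(BJ)/def2-TZVP//B3LYP-D3(BJ)/def2-SVP raises the barrier, counted from the separated molecules, by 3.6 kcal/mol, both in electronic energy in the gas phase. One level remains, for which the computed value is a barrier of 21.2 kcal/mol in electronic energy above the separated molecules at ωB97X-D/6-311+G(d,p)//B3LYP-D3(BJ)/def2-SVP in the gas phase. Against the starting point, set against B3LYP-D3(BJ)/def2-SVP, ωB97X-D/6-311+G(d,p)//B3LYP-D3(BJ)/def2-SVP raises the barrier, counted from the separated molecules, by 7.2 kcal/mol, both in electronic energy in the gas phase. What becomes of the reaction energy at this level? The single points on the minima return a reaction energy of -67.8 kcal/mol in electronic energy between the separate, relaxed molecules of the two sides at ωB97X-D/6-311+G(d,p)//B3LYP-D3(BJ)/def2-SVP in the gas phase.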